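Take the bonds to be made and broken in `C[C:9](=[C:1]=O)/[N:5]=[C:8](/C)N>>C[C:9]1=[N:5][C:8](C)(N)[C:1]1=O`: what has to happen between C8 and C1, and what at C9 and N5? This step is classed by the bonds that change in it: a carbon-carbon bond forms, a carbon-nitrogen single bond becomes a double bond, a carbon-carbon double bond becomes a single bond and a carbon-nitrogen double bond becomes a single bond; the other members are steps that start from one molecule, taken from a public data set and computed anew, that share this pattern. For the class it counts which bonds change and which of them share an atom, nothing else in the molecule; no member has more than 10 non-hydrogen atoms.

What are you looking at in the reactant? It is one open-chain molecule with a ketene at one end. C1 carries the oxygen and is double-bonded to C9, and C9 carries a methyl group and is joined to N5. N5 is double-bonded to C8, and C8 bears a methyl group and an amino group. Where does the new bond go? The ketene carbon C1 meets C8, and C8-C1 forms. What happens to the other three bonds? C9-C1 drops to a single bond. C9-N5 rises to a double bond. C8-N5 drops to a single bond. At the saddle point the reacting atoms form a ring of four atoms. And what is new in the product? You now have a four-membered ring of three carbons and one nitrogen. C8 has four single bonds, to its methyl group, its amino group, N5 and C1, and C1 is a ring ketone carbon between C8 and C9.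

The geometries come from B3LYP-D3(BJ)/def2-SVP; the barriers, electronic energies in the gas phase, count from the minimum at the reactant end of the path. From M06-2X/def2-TZVP to ωB97M-V/def2-TZVP this step's barrier goes from 48.4 kcal/mol to 45.1 kcal/mol: by -3.3 kcal/mol. The class's own record, 289 steps computed alike: a median move of -2.1 kcal/mol, eight of ten from -2.8 kcal/mol to -1.5 kcal/mol: this step lies under the lower end of that span. In eight of ten or more of these steps the class's median, added to the barrier at M06-2X/def2-TZVP, gave the barrier at ωB97M-V/def2-TZVP to within 0.7 kcal/mol: on a next step of the class computed alike allow for that much. This step's own barriers, 48.4 kcal/mol at M06-2X/def2-TZVP and 45.1 kcal/mol at ωB97M-V/def2-TZVP, differ by 3.3 kcal/mol; once the median is added the distance is 1.2 kcal/mol (the sum: 46.3 kcal/mol): outside the allowance. The 289 steps counted include this step.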